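The azide `COC(=O)[N:4]=[N+:1]=[N-:6]` carries an ester group on N4, the substituted end of its chain of three nitrogens. N1 stands in the middle, and N6 is the terminal nitrogen with no group on it. The alkene `COC(=O)[CH:8]=[CH2:9]` carries its ester group on C8, and C9 is a methylene end. Each partner thus has one end with an ester group and one end without.

Which bonds can form between these molecules? Each end of the azide chain must take one carbon of the double bond, and two bonds form in either case. One pairing joins N4 to C8 and N6 to C9. This is the substituted carbon at substituted nitrogen path, and it leads to `COC(=O)[C@@H:8]1[CH2:9][N:6]=[N:1][N:4]1C(=O)OC`. The other pairing joins N4 to C9 and N6 to C8. This is the substituted carbon at terminal nitrogen path, and it leads to `COC(=O)[C@H]1CN(C(=O)OC)N=N1`.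

What do the two products share, and where do they differ? Each is a ring of five atoms, made of the three nitrogens and the two alkene carbons. In each, N4-N1 drops to a single bond and C8-C9 drops to a single bond. The difference lies in the neighbours of C8. In the first product drawn, the two ester groups stand on adjacent ring atoms. In the second, C9 lies between N4 and C8.

Which pairing has the lower barrier? The forecaster reasoned that orbital arguments would decide little for an azide with an acyl group. It thought that the alkene would have its largest orbital amplitude on C9 and that the filled orbital of the azide would sit mostly on N4. It argued that a pairing of C8 with N4 would bring the two ester groups toward each other in the transition state. It reasoned that a pairing of C8 with N6 would keep them apart. The forecaster expected that the substituted carbon at terminal nitrogen path would have the lower barrier, and it guessed a size for the gap between the two barriers.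

For the energies that now come in, the level is ωB97M-V/def2-TZVP//B3LYP-D3(BJ)/def2-SVP in the gas phase, the energies are given in electronic energy and a barrier is counted from the separated molecules, unless something else is named. As to the ordering of the two barriers, the blind forecast that the substituted carbon at terminal nitrogen path would have the lower barrier holds: the barrier in electronic energy above the separated molecules at ωB97M-V/def2-TZVP//B3LYP-D3(BJ)/def2-SVP in the gas phase on the substituted carbon at terminal nitrogen path, 17.8 kcal/mol, is lower than that on the substituted carbon at substituted nitrogen path, 19.7 kcal/mol. The blind forecast of 1.5 kcal/mol for the gap by which the substituted carbon at terminal nitrogen path would lie below the other, both barriers taken in electronic energy above the separated molecules at ωB97M-V/def2-TZVP//B3LYP-D3(BJ)/def2-SVP in the gas phase, came out 0.4 kcal/mol too small, which counts as a hit.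

In the calculation, the substituted carbon at terminal nitrogen path is favoured over the substituted carbon at substituted nitrogen path, of the paths computed, and the barrier in electronic energy above the separated molecules at ωB97M-V/def2-TZVP//B3LYP-D3(BJ)/def2-SVP in the gas phase of the substituted carbon at substituted nitrogen path lies 1.9 kcal/mol above that of the substituted carbon at terminal nitrogen path.

What do the two transition states look like? In each, the reacting atoms form a ring of five atoms. The carbonyl group on C8 that takes no part in the reaction is s-cis in both, with its oxygen on the same side of its bond to C8 as the double bond between C8 and C9.

How far have the forming bonds come at these two points? The bond orders are of Wiberg's kind, in the IAO basis, at B3LYP-D3(BJ)/def2-SVP. N4-C8 has made 32% of its change in bond order at the transition state of the substituted carbon at substituted nitrogen path, and N6-C9 has made 42% of its change in bond order. Turning to the other pairing, N4-C9 has made 38% of its change in bond order at the transition state of the substituted carbon at terminal nitrogen path, and N6-C8 has made 32% of its change in bond order. The transition state is early in both paths, and the two paths are about the same in the mean share of their change in bond order that the two forming bonds have made and the synchronicity, all at the transition state.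

What of the products at the far end of each path? The reaction energy in electronic energy between the separate, relaxed molecules of the two sides at ωB97M-V/def2-TZVP//B3LYP-D3(BJ)/def2-SVP in the gas phase on the substituted carbon at terminal nitrogen path, -28.3 kcal/mol, and that on the substituted carbon at substituted nitrogen path, -29.2 kcal/mol, are about the same.

The same two saddle points have a second pair of barriers: the barrier in electronic energy above the separated molecules at B3LYP-D3(BJ)/def2-SVP in the gas phase on the substituted carbon at terminal nitrogen path, 11.0 kcal/mol, is lower than that on the substituted carbon at substituted nitrogen path, 12.6 kcal/mol.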